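`[BH3-:6][NH3+:5].COC(=O)C[N:7]=[C:3](C)C>>[BH2:6][NH2:5].COC(=O)C[NH:7][CH:3](C)C`

`[BH3-:6][NH3+:5].C[C:3](C)=[N:7]c1cc(F)cc(F)c1>>[BH2:6][NH2:5].C[CH:3](C)[NH:7]c1cc(F)cc(F)c1`

As drawn, from left to right, either reaction is a transfer of two hydrogens from an amine borane to an imine.

One change separates the two structures: the group on N7. In the (methoxycarbonyl)methyl member, N7 carries a methylene carbon that leads on to a methyl ester. In the 3,5-difluorophenyl member, N7 carries a benzene ring directly, with fluorine on both ring carbons meta to the point of attachment. The rest of the drawings is shared. The hydrogen source is ammonia borane: B6 bears three hydrogens, one of them H6, and N5 bears three, one of them H5, with a formal negative charge on B6 and a formal positive charge on N5. The partner is an imine, with C3 double-bonded to N7 and carrying two methyl groups. Two bonds form: H5-N7 and H6-C3. Two bonds break: H5-N5 and B6-H6. C3-N7 drops to a single bond. The varied group therefore sits right on a reacting atom, N7. One product is aminoborane, with B6 bonded to N5. The other is a secondary amine: N7 holds the former H5, the varied group and an isopropyl group, whose central carbon is C3, now bearing the former H6.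

One set of geometries, from B3LYP-D3(BJ)/def2-SVP, serves both levels; a barrier means, for both members, the height above the separated molecules; the barriers are given in electronic energy, in the gas phase; two barriers that lie 1.0 kcal/mol or less apart count as too close to call.

The barriers at M06-2X/def2-TZVP are 9.0 kcal/mol for the (methoxycarbonyl)methyl member and 10.9 kcal/mol for the 3,5-difluorophenyl member: the two lie 1.9 kcal/mol apart, and the (methoxycarbonyl)methyl member has the lower barrier.

At ωB97M-V/def2-TZVP the calculation gives 10.8 kcal/mol for the (methoxycarbonyl)methyl member and 12.7 kcal/mol for the 3,5-difluorophenyl member; between the two lies a gap of 1.9 kcal/mol, the (methoxycarbonyl)methyl member being the lower.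

With the change of level the (methoxycarbonyl)methyl member's barrier moves by +1.8 kcal/mol and the 3,5-difluorophenyl member's by +1.8 kcal/mol: taken as the 3,5-difluorophenyl member's barrier less the (methoxycarbonyl)methyl member's, the gap is +1.9 kcal/mol before the change and after, the same to the tenth.

Over 148 counted pairs, made of 122 reactions of this class, the same change of level moves a barrier by 1.8 kcal/mol in the median and a pair's gap by 0.3 kcal/mol, sizes without sign; eight of ten gaps move by 0.6 kcal/mol or less; 90 of the pairs have a gap that is called at M06-2X/def2-TZVP: at ωB97M-V/def2-TZVP the order is kept in 80 of these, turned round in none and too close to call in 10; this pair is among those counted.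

Where a further pair of the class comes in, the gap at ωB97M-V/def2-TZVP is estimated as the gap at M06-2X/def2-TZVP, plus or minus 0.6 kcal/mol in eight cases of ten; against a gap's 0.3 kcal/mol, a barrier's own median move is 1.8 kcal/mol: twice as much or more; these numbers leave aside how near either level comes to the truth.

Worked on this pair: a move of 0.0 kcal/mol, within the allowance of 0.6 kcal/mol; and the order stands: the lower barrier is the (methoxycarbonyl)methyl member's at M06-2X/def2-TZVP and at ωB97M-V/def2-TZVP.

How often such an estimate holds was counted on some computed cases of the class; for further cases it may hold less often.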